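`[H]/N=[C:2](N)\[C:3](=N/[H])[NH:8][C:1](C)=O`

The carbon C2 carries an imino group and an amino group, and it is joined to C3. C3 carries a second imino group and the nitrogen N8. N8 holds one hydrogen and the acetyl carbon C1, which in turn bears a methyl group and a carbonyl oxygen. The molecule as drawn is an open chain. The step as drawn is `[H]/N=[C:2](N)\[C:3](=N/[H])[NH:8][C:1](C)=O>>[H]/N=[C:2](/N)[C:1](C)=O.N=[C:3]=[NH:8]`. Going from left to right, the acetyl carbon C1 leaves N8 and ends up on C2: C1-C2 forms, while C2-C3 and N8-C1 break. N8-C3 rises to a double bond. C3 departs with its imino nitrogen and N8 as a three-atom fragment, and C2 keeps its imino and amino groups.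

At the saddle point the reacting atoms C1, C2, C3 and N8 form a ring of four atoms. That saddle point and the minima on both sides were optimised at B3LYP-D3(BJ)/def2-SVP. Every other level here is a single point on those geometries. How high is the barrier at each level, and how far does the number differ from one level to the next? What is the energy between the two ends of the path at each of them? What follows is electronic energy at B3LYP-D3(BJ)/def2-SVP in the gas phase wherever nothing else is named, with each barrier counted from the minimum at the reactant end of the path.

Of the three other levels, the one with the same basis set comes first. Going from B3LYP-D3(BJ)/def2-SVP to B3LYP/def2-SVP//B3LYP-D3(BJ)/def2-SVP, in electronic energy in the gas phase, moves the barrier, counted from the minimum at the reactant end of the path, by 0.4 kcal/mol, which counts as about the same. Next stands a level with another functional and another basis set. Going from B3LYP-D3(BJ)/def2-SVP to M06-2X/def2-TZVP//B3LYP-D3(BJ)/def2-SVP, in electronic energy in the gas phase, raises the barrier, counted from the minimum at the reactant end of the path, by 3.0 kcal/mol. The last level carries a third functional on that same basis set. Going from B3LYP-D3(BJ)/def2-SVP to ωB97M-V/def2-TZVP//B3LYP-D3(BJ)/def2-SVP, in electronic energy in the gas phase, raises the barrier, counted from the minimum at the reactant end of the path, by 3.4 kcal/mol.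

Now the barriers themselves, in the same order of levels. With the saddle point and the minima on both sides kept as optimised at B3LYP-D3(BJ)/def2-SVP, the barrier in electronic energy above the minimum at the reactant end of the path in the gas phase comes to 81.3 kcal/mol at B3LYP-D3(BJ)/def2-SVP, 81.7 kcal/mol at B3LYP/def2-SVP, 84.3 kcal/mol at M06-2X/def2-TZVP and 84.8 kcal/mol at ωB97M-V/def2-TZVP.

The two ends of the path remain. For these the calculation has a reaction energy of 16.4 kcal/mol in electronic energy between the minima at the two ends of the path at B3LYP-D3(BJ)/def2-SVP in the gas phase. Next in the same order stands a reaction energy of 13.2 kcal/mol in electronic energy between the minima at the two ends of the path at B3LYP/def2-SVP//B3LYP-D3(BJ)/def2-SVP in the gas phase. Then come a reaction energy of 16.5 kcal/mol in electronic energy between the minima at the two ends of the path at M06-2X/def2-TZVP//B3LYP-D3(BJ)/def2-SVP in the gas phase and a reaction energy of 17.0 kcal/mol in electronic energy between the minima at the two ends of the path at ωB97M-V/def2-TZVP//B3LYP-D3(BJ)/def2-SVP in the gas phase.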